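Two bonds have to be made in `Fc1cccc([N:6]=[N+:1]=[N-:2])c1.FC(F)C[C:5]#[CH:8]>>Fc1cccc(-[n:6]2[n:1][n:2][c:5](CC(F)F)[cH:8]2)c1`: N6-C8 and N2-C5. As drawn, from left to right, this step is a 1,3-dipolar cycloaddition of an azide to an alkyne. Neither reacting chain is cut: N6, N1 and N2 stay linked to one another, and C5 stays linked to C8. In the azide as drawn, N6 carries the fluorophenyl ring, N1 bears the formal positive charge and N2 the formal negative charge. In the alkyne, C8 is the end that carries hydrogen, and C5 carries the difluoroethyl group. The new bonds thus join the ring-bearing nitrogen to the hydrogen-bearing carbon and the terminal nitrogen to the substituted carbon. The drawn product has a five-membered ring of three nitrogen atoms and two carbon atoms.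

The saddle point and the minima on both sides were optimised at B3LYP-D3(BJ)/def2-SVP, and every other level named below is a single point on those geometries. How high is the saddle point? What reaction energy belongs to the step? And how far do these numbers differ from one level to the next?

Unless something else is named, barriers are counted from the separated molecules and given in electronic energy, in the gas phase, at B3LYP-D3(BJ)/def2-SVP. The calculation finds a barrier of 13.7 kcal/mol at B3LYP-D3(BJ)/def2-SVP in the gas phase, in electronic energy, above the separated molecules. The step as a whole carries a -73.0 kcal/mol reaction energy at B3LYP-D3(BJ)/def2-SVP in the gas phase, in electronic energy, between the separate, relaxed molecules of the two sides.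

Three further levels remain. The first single point keeps the functional of the geometry's level and differs from it in the basis set. This single point yields a barrier of 17.3 kcal/mol at B3LYP-D3(BJ)/def2-TZVP//B3LYP-D3(BJ)/def2-SVP in the gas phase, in electronic energy, above the separated molecules. For the whole step there is a -65.0 kcal/mol reaction energy at B3LYP-D3(BJ)/def2-TZVP//B3LYP-D3(BJ)/def2-SVP in the gas phase, in electronic energy, between the separate, relaxed molecules of the two sides. Going from B3LYP-D3(BJ)/def2-SVP to B3LYP-D3(BJ)/def2-TZVP//B3LYP-D3(BJ)/def2-SVP, in electronic energy in the gas phase, raises the barrier, counted from the separated molecules, by 3.6 kcal/mol.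

The second single point leaves out the dispersion term and takes another basis set. Here the saddle point comes out with a barrier of 18.1 kcal/mol at B3LYP/6-31G(d)//B3LYP-D3(BJ)/def2-SVP in the gas phase, in electronic energy, above the separated molecules. The two sides of the step stand apart by a -69.2 kcal/mol reaction energy at B3LYP/6-31G(d)//B3LYP-D3(BJ)/def2-SVP in the gas phase, in electronic energy, between the separate, relaxed molecules of the two sides. Going from B3LYP-D3(BJ)/def2-SVP to B3LYP/6-31G(d)//B3LYP-D3(BJ)/def2-SVP, in electronic energy in the gas phase, raises the barrier, counted from the separated molecules, by 4.4 kcal/mol.

The third single point brings another functional and another basis set. The saddle point now has a barrier of 19.7 kcal/mol at M06-2X/6-311+G(d,p)//B3LYP-D3(BJ)/def2-SVP in the gas phase, in electronic energy, above the separated molecules. The step as a whole has a -72.1 kcal/mol reaction energy at M06-2X/6-311+G(d,p)//B3LYP-D3(BJ)/def2-SVP in the gas phase, in electronic energy, between the separate, relaxed molecules of the two sides. Going from B3LYP-D3(BJ)/def2-SVP to M06-2X/6-311+G(d,p)//B3LYP-D3(BJ)/def2-SVP, in electronic energy in the gas phase, raises the barrier, counted from the separated molecules, by 6.0 kcal/mol.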